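The bonds to be made and broken can be read from the step as drawn: `CC[C:3](C)=[N+:5]=[N-:7].COC(=O)OC[C:1]#[CH:6]>>CC[C@:3]1(C)[N:5]=[N:7][C:1](COC(=O)OC)=[CH:6]1`. Two new bonds form, C3-C6 and N7-C1. All atoms of both reactants stay in the one product. C3-N5 drops to a single bond, and C6-C1 is triple in the alkyne and double in the product. C3 carries the methyl and the ethyl group, C6 carries its hydrogen, and C1 carries a methylene group that bears the methyl carbonate. In the product, C3, N5, N7, C1 and C6 make up a ring of five atoms. As drawn, from left to right, this step is a 1,3-dipolar cycloaddition of a diazo compound to an alkyne. At the saddle point the reacting atoms form a ring of five atoms.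

The saddle point and the minima on both sides were optimised at B3LYP-D3(BJ)/def2-SVP in the gas phase, and each other level enters as a single point on those structures. How high is the barrier to the two new bonds at each level? And how far does each value stand from the one at the geometry's own level? Unless something else is named, barriers are counted from the separated molecules and given in electronic energy, in the gas phase, at B3LYP-D3(BJ)/def2-SVP. The geometry's own level gives the step a 4.7 kcal/mol barrier at B3LYP-D3(BJ)/def2-SVP in the gas phase, in electronic energy, above the separated molecules. The first single point brings a 12.3 kcal/mol barrier at B3LYP/def2-SVP//B3LYP-D3(BJ)/def2-SVP in the gas phase, in electronic energy, above the separated molecules. A change of basis set alone leads to a 7.2 kcal/mol barrier at B3LYP-D3(BJ)/def2-TZVP//B3LYP-D3(BJ)/def2-SVP in the gas phase, in electronic energy, above the separated molecules. The second functional, on the basis set of the optimisation, gives a 4.1 kcal/mol barrier at PBE0-D3(BJ)/def2-SVP//B3LYP-D3(BJ)/def2-SVP in the gas phase, in electronic energy, above the separated molecules. The third functional comes with two basis sets. On the first of them the calculation has a 7.7 kcal/mol barrier at ωB97X-D/def2-SVP//B3LYP-D3(BJ)/def2-SVP in the gas phase, in electronic energy, above the separated molecules. On the second stands an 8.3 kcal/mol barrier at ωB97X-D/6-311+G(d,p)//B3LYP-D3(BJ)/def2-SVP in the gas phase, in electronic energy, above the separated molecules.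

Now the reaction energies, in the same order of levels. The geometry's own level yields a reaction energy of -60.5 kcal/mol at B3LYP-D3(BJ)/def2-SVP in the gas phase, in electronic energy, between the separate, relaxed molecules of the two sides. The first single point has a reaction energy of -51.5 kcal/mol at B3LYP/def2-SVP//B3LYP-D3(BJ)/def2-SVP in the gas phase, in electronic energy, between the separate, relaxed molecules of the two sides. The change of basis set alone brings a reaction energy of -54.8 kcal/mol at B3LYP-D3(BJ)/def2-TZVP//B3LYP-D3(BJ)/def2-SVP in the gas phase, in electronic energy, between the separate, relaxed molecules of the two sides. With the second functional comes a reaction energy of -68.8 kcal/mol at PBE0-D3(BJ)/def2-SVP//B3LYP-D3(BJ)/def2-SVP in the gas phase, in electronic energy, between the separate, relaxed molecules of the two sides. The third functional gives a reaction energy of -66.6 kcal/mol at ωB97X-D/def2-SVP//B3LYP-D3(BJ)/def2-SVP in the gas phase, in electronic energy, between the separate, relaxed molecules of the two sides on its first basis set and a reaction energy of -63.9 kcal/mol at ωB97X-D/6-311+G(d,p)//B3LYP-D3(BJ)/def2-SVP in the gas phase, in electronic energy, between the separate, relaxed molecules of the two sides on its second.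

What remains is the distance of each barrier from the value at the geometry's own level. For the first single point, going from B3LYP-D3(BJ)/def2-SVP to B3LYP/def2-SVP//B3LYP-D3(BJ)/def2-SVP, in electronic energy in the gas phase, raises the barrier, counted from the separated molecules, by 7.6 kcal/mol. For the change of basis set, going from B3LYP-D3(BJ)/def2-SVP to B3LYP-D3(BJ)/def2-TZVP//B3LYP-D3(BJ)/def2-SVP, in electronic energy in the gas phase, raises the barrier, counted from the separated molecules, by 2.5 kcal/mol. With the second functional, going from B3LYP-D3(BJ)/def2-SVP to PBE0-D3(BJ)/def2-SVP//B3LYP-D3(BJ)/def2-SVP, in electronic energy in the gas phase, moves the barrier, counted from the separated molecules, by 0.6 kcal/mol: the two values count as about the same. With the third functional on its first basis set, going from B3LYP-D3(BJ)/def2-SVP to ωB97X-D/def2-SVP//B3LYP-D3(BJ)/def2-SVP, in electronic energy in the gas phase, raises the barrier, counted from the separated molecules, by 3.0 kcal/mol. On its second basis set, going from B3LYP-D3(BJ)/def2-SVP to ωB97X-D/6-311+G(d,p)//B3LYP-D3(BJ)/def2-SVP, in electronic energy in the gas phase, raises the barrier, counted from the separated molecules, by 3.6 kcal/mol.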